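A: How high is the barrier in this step? `O=C(O)[C@](CCCN/C(N)=N/[H])(N)[CH:1]=[CH2:3].C1CCC(CC1)[C:7]#[N+:6][O-:2]>>C(CC[C@@](N)([C@H:1]1[CH2:3][C:7](=[N:6][O:2]1)C1CCCCC1)C(=O)O)N/C(N)=N/[H]`

B: What class of step is this, read from the drawing?

A: This is a cycloaddition of a nitrile oxide to a terminal alkene.

B: Which end of the nitrile oxide meets which end of the alkene?

A: The drawing pairs carbon with carbon and oxygen with carbon. C3-C7 forms, and C1-O2 forms. C3-C1 falls to a single bond. C7-N6 is drawn triple in the reactant and double in the product. The product holds a ring of five atoms.

B: What sits on those atoms?

A: C3 is a terminal methylene. C1 carries one hydrogen and is joined to a carbon that bears an amino group, a carboxylic acid group and a three-carbon chain ending in a guanidine group. C7 carries the cyclohexyl ring. O2 is bonded to N6 alone.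

B: The two ends of the alkene differ, then. Do the two new bonds differ at the saddle point, and how long are they there?

B: Now the energies. What are they counted on?

A: Here, gas-phase electronic energy is meant, counted from the separated molecules. Energies and coordinates come from a neural network potential named OrbMol v2. The potential stands in for ωB97M-V/def2-TZVPD. A small network trained on like steps at the potential's target DFT level corrected both geometries and energies.

A: The transition state has lengths of 2.19 Å for C3-C7 and 2.32 Å for C1-O2 at the saddle. Set beside these are C3-C7 at 1.50 Å at the path's end and C1-O2 at 1.45 Å at the path's end.

B: What do the bond orders say?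

A: Here, bond orders (Wiberg) and charges stem from GFN2-xTB. The new bonds show a C3-C7 bond order of 0.25 at the saddle point and a C1-O2 bond order of 0.17. Beside these stand a C3-C1 bond order of 1.71, a C7-N6 bond order of 2.13 and an N6-O2 bond order of 1.35.

B: Which partner gives electrons?

A: The substrate has given up electron density at the saddle point, and the cyclohexyl nitrile oxide has taken up electron density at the transition state.

B: So how high is the barrier?

A: The calculation finds a barrier of 8.1 kcal/mol. The barrier is that of a single starting conformer.

B: And the step as a whole?

A: For the whole step there is a reaction energy that comes to -54.0 kcal/mol between the separated, relaxed molecules of the two sides.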